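`CCOC(=O)/[CH:5]=[CH:6]/[CH:4]=[CH:2]/COC[CH:1]=[CH2:9]`

Let us start at the ester end of the chain. The ethyl ester group sits on C5, and C5 is doubly bonded to C6. C6 is joined to C4, and C4 is doubly bonded to C2, so C5, C6, C4 and C2 make a run of four carbons carrying two double bonds. C2 bears a methylene group, that methylene is bonded to the ether oxygen, and a second methylene on the oxygen is joined to C1. C1 is doubly bonded to C9, a terminal methylene carbon with nothing on it but its two hydrogens. So the ester group stands on one end of the four-carbon run, and the tether stands on the other.

We write the whole change on the board: `CCOC(=O)/[CH:5]=[CH:6]/[CH:4]=[CH:2]/COC[CH:1]=[CH2:9]>>CCOC(=O)[C@@H:5]1[CH2:9][C@H:1]2COC[C@@H:2]2[CH:4]=[CH:6]1`.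

As drawn, from left to right, this step is an intramolecular Diels-Alder reaction.

Two bonds form, C2-C1 and C5-C9. C4-C6 rises to a double bond, while C2-C4, C6-C5 and C1-C9 each drops to a single bond. The product as drawn holds a six-membered ring of carbons fused to a five-membered ring with the ether oxygen in it. The ether oxygen and its two methylene groups keep all their bonds, and the ester group stays where it is.

Now for the path, and the terms we read it in. The level is B3LYP-D3(BJ)/def2-SVP in the gas phase and the energies are given in electronic energy, unless something else is named; a barrier is counted from the minimum at the reactant end of the path. Bond orders are Wiberg bond orders in the IAO basis and charges are IAO charges.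

We put our eye on C2 and C1, and on C5 and C9, the carbons of the two new bonds. 4% into the stretch of the path in which the bonds change, the electronic energy at B3LYP-D3(BJ)/def2-SVP in the gas phase stands at 8.4 kcal/mol above the minimum at the reactant end of the path; C2-C1 is 2.63 Å long (bond order 0.06), C5-C9 is 2.80 Å long (0.05).

How high does the path go? The calculation gives a barrier in electronic energy above the minimum at the reactant end of the path at B3LYP-D3(BJ)/def2-SVP in the gas phase that comes to 16.3 kcal/mol. Beside it we set a barrier in electronic energy above the minimum at the reactant end of the path at ωB97M-V/def2-TZVP//B3LYP-D3(BJ)/def2-SVP in the gas phase that comes to 20.8 kcal/mol.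

Where on the path does the transition state lie? The transition state lies at 49% of the stretch of the path in which the bonds change, and judged by how far the bond changes have come, the transition state is early. Along the path the bonds change in one stage.

The saddle point has a trans ring fusion at C2-C1, and we take up C2-C1 and C5-C9 there. 49% into the stretch of the path in which the bonds change, the electronic energy at B3LYP-D3(BJ)/def2-SVP in the gas phase stands at 16.3 kcal/mol above the minimum at the reactant end of the path; C2-C1 is 2.14 Å long (bond order 0.37), C5-C9 is 2.33 Å long (0.33).

At 49% of that stretch the path is not yet at its end: the energy there lies 49.2 kcal/mol above the minimum at the product end of the path. For the whole step we have a reaction energy of -32.9 kcal/mol in electronic energy between the minima at the two ends of the path at B3LYP-D3(BJ)/def2-SVP in the gas phase.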